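`CC(C)([N+](=O)[O-])[C:3]#[CH:2].C[B:8](C)[Cl:9]`

We begin with the two ends of the alkyne on the board. C2 carries a hydrogen, and C3 carries a carbon that bears two methyl groups and a nitro group. On the other partner, B8 holds two methyl groups and Cl9. The whole reaction as drawn is `CC(C)([N+](=O)[O-])[C:3]#[CH:2].C[B:8](C)[Cl:9]>>CC(C)([N+](=O)[O-])/[C:3](=[CH:2]/[B:8](C)C)[Cl:9]`.

Reading across the arrow, we find B8 on C2 and Cl9 on C3. C2-B8 forms, C3-Cl9 forms, B8-Cl9 breaks, and C2-C3 drops to a double bond. The nitro group and the two methyl groups beside it stay where they are from left to right, as do the two methyl groups on B8. As drawn, from left to right, this step is a haloboration of an alkyne, boron and the halogen adding to one side over four centres.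

We take the saddle point of this step and the minima on both sides as optimised at B3LYP-D3(BJ)/def2-SVP. Every other level on our board is a single point on those geometries. How high is the barrier at the geometry's own level? What do the other levels give for this same saddle point? And by how much does each of them differ from the geometry's own level?

What follows is electronic energy at B3LYP-D3(BJ)/def2-SVP in the gas phase, with each barrier counted from the separated molecules, wherever nothing else is named. For this step the calculation finds a 12.4 kcal/mol barrier at B3LYP-D3(BJ)/def2-SVP in the gas phase, in electronic energy, above the separated molecules.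

Now we keep the geometries and change one thing at a time. A second functional on the same basis set brings a 9.5 kcal/mol barrier at PBE0-D3(BJ)/def2-SVP//B3LYP-D3(BJ)/def2-SVP in the gas phase, in electronic energy, above the separated molecules. That functional on a second basis set brings a 13.1 kcal/mol barrier at PBE0-D3(BJ)/def2-TZVP//B3LYP-D3(BJ)/def2-SVP in the gas phase, in electronic energy, above the separated molecules. A third functional, back on the first basis set, brings a 15.5 kcal/mol barrier at ωB97X-D/def2-SVP//B3LYP-D3(BJ)/def2-SVP in the gas phase, in electronic energy, above the separated molecules.

Next we turn to the two ends of the step, in the same order of levels. The geometry's own level has a -17.1 kcal/mol reaction energy at B3LYP-D3(BJ)/def2-SVP in the gas phase, in electronic energy, between the separate, relaxed molecules of the two sides. The second functional on the first basis set has a -20.4 kcal/mol reaction energy at PBE0-D3(BJ)/def2-SVP//B3LYP-D3(BJ)/def2-SVP in the gas phase, in electronic energy, between the separate, relaxed molecules of the two sides. On the second basis set, that functional has a -17.8 kcal/mol reaction energy at PBE0-D3(BJ)/def2-TZVP//B3LYP-D3(BJ)/def2-SVP in the gas phase, in electronic energy, between the separate, relaxed molecules of the two sides. The third functional has a -16.8 kcal/mol reaction energy at ωB97X-D/def2-SVP//B3LYP-D3(BJ)/def2-SVP in the gas phase, in electronic energy, between the separate, relaxed molecules of the two sides.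

That leaves the last of our questions, and we set each level beside the geometry's own, keeping to the same order. Going from B3LYP-D3(BJ)/def2-SVP to PBE0-D3(BJ)/def2-SVP//B3LYP-D3(BJ)/def2-SVP, in electronic energy in the gas phase, lowers the barrier, counted from the separated molecules, by 2.9 kcal/mol. With the second basis set, going from B3LYP-D3(BJ)/def2-SVP to PBE0-D3(BJ)/def2-TZVP//B3LYP-D3(BJ)/def2-SVP, in electronic energy in the gas phase, moves the barrier, counted from the separated molecules, by 0.7 kcal/mol: the two values count as about the same. For the third functional, going from B3LYP-D3(BJ)/def2-SVP to ωB97X-D/def2-SVP//B3LYP-D3(BJ)/def2-SVP, in electronic energy in the gas phase, raises the barrier, counted from the separated molecules, by 3.1 kcal/mol.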